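In `[H]/N=[C:1](/O)[C:6](=[C:7](N)N)[NH2:5]>>[H]/N=[C:1](/O)[C:7](N)(N)[C-:6]=[NH2+:5]`, the bond to be made is C1-C7 and the bond to be broken is C1-C6. By its class are meant the steps of two public data sets, computed anew, that share its pattern of bonds formed, broken and changed in order between the same elements.

What is the reactant? It is an open-chain alkene with its double bond between C6 and C7. C7 carries two amino groups. C6 carries one amino group, through N5, and C1 takes the fourth position of the alkene.

What sits at C1? This carbon bears a hydroxyl group and a doubly bonded imine nitrogen, which carries one hydrogen. Its remaining bond is C1-C6, the bond that is lost. The hydroxyl group and the imine nitrogen stand on C1 on both sides of the arrow, as drawn.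

What else changes between the labelled atoms? C6-C7 drops to a single bond, and C6-N5 rises to a double bond. Both changes stand in the drawn structures. No hydrogen changes its place: N5 has two hydrogens on either side. The unit built around C1 passes from C6 to the neighbouring carbon, C7.

What is new in the product? The new bond is C1-C7, and C7 now bears four single bonds: to its two amino groups, to C1 and to C6. C6 has two neighbours left, C7 and N5, and bears a formal negative charge. N5 bears a formal positive charge, and the molecule as a whole is neutral.

What do the reacting atoms form on the path between these two structures? At the saddle point, C1, C6 and C7 make a ring of three, and C6-N5 lies outside it.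

Geometries from B3LYP-D3(BJ)/def2-SVP; on them electronic energies in the gas phase, barriers from the minimum at the reactant end of the path.

72.0 kcal/mol at B3LYP/def2-SVP, 71.6 kcal/mol at B3LYP-D3(BJ)/def2-SVP: this step's barrier moves by -0.4 kcal/mol between the two. The 116 steps of its class computed alike show -0.1 kcal/mol in the median for that change, eight of ten between -0.6 kcal/mol and +0.3 kcal/mol: this step lies inside that span. Between B3LYP/def2-SVP and B3LYP-D3(BJ)/def2-SVP the class's median move is small, -0.1 kcal/mol: on a next step of this class computed alike it is the allowance that counts: 0.5 kcal/mol around the barrier at B3LYP/def2-SVP with the median added, as in eight of ten or more of these steps. For this step too the sum came within the allowance: 71.9 kcal/mol, 0.3 kcal/mol from its barrier at B3LYP-D3(BJ)/def2-SVP; taken as it is, the barrier at B3LYP/def2-SVP misses that at B3LYP-D3(BJ)/def2-SVP by 0.4 kcal/mol; this step is itself among the 116 steps counted.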